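`[H]/N=[CH:9]/CC(C)/[C:5](C)=[N:7]/[H]`

A: The chain has an imine at each end. C9 carries H9 and has a methylene group next to it, while C5 carries a methyl group and is double-bonded to N7, which bears its own hydrogen. The carbon next to C5 carries a second methyl group. The reaction as drawn is `[H]/N=[CH:9]/CC(C)/[C:5](C)=[N:7]/[H]>>[H]/N=[C:9]1/CC(C)[C:5]1(C)[NH2:7]`.

B: Which bonds have to change?

A: C5-C9 forms, N7-H9 forms, C9-H9 breaks, and C5-N7 drops to a single bond. The product carries a new four-membered ring of carbon atoms.

B: What would one expect from the structures alone?

A: The forecaster expected a demanding step, since a strong carbon-hydrogen bond would have to break and a four-membered ring would have to close. It reasoned that C5-C9 would lead and that N7-H9 would follow. The forecaster argued that H9 would have no reason to move until the forming C5-C9 bond had raised the electron density at N7. It thought the step would be at best modestly favourable, so the transition state should be late and should resemble the product. The forecaster also expected the path to run in one stage.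

B: Which conventions apply to the calculation?

A: Unless something else is named, an energy here is an electronic energy at B3LYP-D3(BJ)/def2-SVP in the gas phase, and a barrier is counted from the minimum at the reactant end of the path. The bond orders are of Wiberg's kind, in the IAO basis.

B: What do C5-C9, N7-H9 and C9-H9 look like at the opening of the stretch?

A: 1% into the stretch of the path in which the bonds change, the electronic energy at B3LYP-D3(BJ)/def2-SVP in the gas phase stands at 44.8 kcal/mol above the minimum at the reactant end of the path; C5-C9 is 2.23 Å long (bond order 0.02), N7-H9 is 1.91 Å long (0.01), C9-H9 is 1.09 Å long (0.81).

B: How high is the barrier?

A: The calculation finds a 94.2 kcal/mol barrier in electronic energy above the minimum at the reactant end of the path at ωB97M-V/def2-TZVP//B3LYP-D3(BJ)/def2-SVP in the gas phase. Beside it stands a 92.0 kcal/mol barrier in electronic energy above the minimum at the reactant end of the path at B3LYP-D3(BJ)/def2-SVP in the gas phase. The blind forecast of 45.0 kcal/mol for the barrier in electronic energy above the minimum at the reactant end of the path at B3LYP-D3(BJ)/def2-SVP in the gas phase lies 47.0 kcal/mol under the calculated value.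

B: Where does the transition state lie?

A: The transition state comes at 28% of the stretch of the path in which the bonds change. The blind forecast that the transition state would be late does not hold: judged by how far the bond changes have come at the transition state, 47% on average (under 40% early, over 60% late), the transition state is central; the per cent of the stretch says where it lies on the way, which is another measure.

B: Do the bonds change together or one after the other?

A: The blind forecast that C5-C9 would change before N7-H9 along the path has the numbers leaning against it: at the limit of the stretch they put N7-H9 ahead, though the lead is not wide enough on every measure for a firm call.

B: And C9-H9 at the transition state?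

A: At the transition state, C9-H9 is further along than C5-C9, and C9-H9 is further along than N7-H9 at the transition state.

B: How many stages does the path have?

A: The blind forecast that the path would run in one stage holds: the path has a single stage.

B: What do the three bonds look like at the limit of the stretch?

A: 100% into the stretch of the path in which the bonds change, the electronic energy at B3LYP-D3(BJ)/def2-SVP in the gas phase stands at 23.9 kcal/mol above the minimum at the reactant end of the path; C5-C9 is 1.85 Å long (bond order 0.79), N7-H9 is 1.02 Å long (0.92), C9-H9 is 2.77 Å long (0.00). The point at 100% of that stretch is not the path's end: its energy stands 17.7 kcal/mol above the minimum at the product end of the path. The calculation gives a reaction energy in electronic energy between the minima at the two ends of the path at B3LYP-D3(BJ)/def2-SVP in the gas phase that comes to 6.2 kcal/mol.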